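In `CO[B:3](OC)[CH2:2]/[CH:4]=[CH:9]/Cl.[CH2:7]=[O:1]>>CO[B:3](OC)[O:1][CH2:7][C@H:9](Cl)[CH:4]=[CH2:2]`, the bonds to be made are C9-C7 and B3-O1, and the bond to be broken is C2-B3. As drawn, from left to right, this step is an allylboration of an aldehyde. In the boron compound `CO[B:3]([CH2:2]/[CH:4]=[CH:9]/Cl)OC`, B3 bears two methoxy groups and the methylene carbon C2. C2 is joined to C4, and C4 is double-bonded to C9, a carbon bearing one hydrogen and a chlorine atom; C2 and the chlorine stand trans across that double bond. The aldehyde `[CH2:7]=[O:1]` is formaldehyde, with two hydrogens on C7 and the carbonyl oxygen O1. Across the step, O1-C7 drops to a single bond, C9-C4 drops to a single bond, and C4-C2 rises to a double bond. The product `[CH2:2]=[CH:4][C@@H:9](Cl)[CH2:7][O:1][B:3](OC)OC` has three oxygen atoms on B3, one of them O1, which now links B3 to C7. C9 is now a stereocentre bearing the chlorine atom, C7 and C4, and C2 is a terminal methylene carbon. Geometries from B3LYP-D3(BJ)/def2-SVP; on them electronic energies in the gas phase, barriers from the separated molecules. This step's numbers are for its boat transition state, which lies above the chair. At M06-2X/def2-TZVP this step's barrier is 8.3 kcal/mol, at ωB97M-V/def2-TZVP 10.6 kcal/mol: a move by +2.3 kcal/mol. The median move among 56 steps of its class computed alike is +2.1 kcal/mol; eight of ten of those steps lie between +1.6 kcal/mol and +2.6 kcal/mol: this step lies inside that span. The class's median added to the barrier at M06-2X/def2-TZVP estimates the barrier at ωB97M-V/def2-TZVP for a next step computed alike, 0.5 kcal/mol being the allowance: in eight of ten cases or more a counted step stayed within the allowance. This step itself: 8.3 kcal/mol at M06-2X/def2-TZVP against 10.6 kcal/mol at ωB97M-V/def2-TZVP, 2.3 kcal/mol apart; with the median added 10.4 kcal/mol, 0.2 kcal/mol apart: within the allowance. This step is one of the 56 steps counted.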